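`C=C(C)[CH:6](N)[NH2:4].N=[C:3]=[NH:7]`

First look at the two molecules: the forecaster thought of C3 as an electrophilic carbon and of N7 as a basic nitrogen. Who is who: partner A is `C=C(C)[CH:6](N)[NH2:4]`, which bears H6, N4, H4 and C6, and partner B is `N=[C:3]=[NH:7]`, which bears C3 and N7. C6 carries H6, an amino group, the alkene side chain and N4, and N4 carries H4. C3-H6 and N7-H4 form, while C6-H6 and H4-N4 break. C6-N4 rises to a double bond and C3-N7 drops to a single bond. At the transition state the reacting atoms form a ring of six atoms.

The forecaster pictured H6 moving to C3 as a hydride-like fragment and H4 moving from N4 to N7 as a proton. It reasoned that the two amino groups on C6 would ease the loss of H6. The forecaster expected the transfer of H4 to run a little ahead of the hydride transfer. It argued that proton motion between two nitrogens would be easier and that the basic N7 would pull early. H4-N4 should then be stretched well past its equilibrium length without being broken. C3-H6 should still be forming and fairly long at that point. The forecaster judged that the transition state would be central. It reasoned that making and breaking this many bonds in one move should cost energy. The barrier should fall between the very low ones of simple proton transfers and the high ones of pure hydride shifts.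

Now the calculation, starting with the convention for energies: unless something else is named, an energy here is an electronic energy at B3LYP-D3(BJ)/def2-SVP in the gas phase, and a barrier is counted from the complex of the two partners. The climb to the saddle point comes out as a 30.8 kcal/mol barrier in electronic energy above the complex of the two partners at B3LYP-D3(BJ)/def2-SVP in the gas phase. The blind forecast of 26.0 kcal/mol for the barrier in electronic energy above the complex of the two partners at B3LYP-D3(BJ)/def2-SVP in the gas phase lies 4.8 kcal/mol under the calculated value. Over the whole step the calculation has a -21.9 kcal/mol reaction energy in electronic energy between the minima at the two ends of the path at B3LYP-D3(BJ)/def2-SVP in the gas phase.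

Next, what the climb is made of. On the cost of deforming each molecule, the electronic distortion energy of partner A at B3LYP-D3(BJ)/def2-SVP in the gas phase, 31.9 kcal/mol, is larger than that of partner B, 29.2 kcal/mol. Against that stands an electronic interaction energy of -34.0 kcal/mol between the two distorted partners at the transition state at B3LYP-D3(BJ)/def2-SVP in the gas phase. As for the shape of the path, the path runs in one stage, and the saddle point has a single imaginary frequency of 854i cm-1.

Then the geometry, one bond at a time. The new bond to C3 shows a C3-H6 distance of 1.30 Å at the transition state and ends with a C3-H6 distance of 1.11 Å at the product end of the path. The blind forecast of 1.40 Å for C3-H6 at the transition state is 0.10 Å longer than the calculated value and counts as a hit. For the bond that H4 leaves, the path starts with an H4-N4 distance of 1.02 Å at the reactant end of the path and arrives at an H4-N4 distance of 1.05 Å at the transition state. The forecast of 1.25 Å for H4-N4 is 0.20 Å longer than the calculated value. The bond that H6 leaves starts with a C6-H6 distance of 1.11 Å at the reactant end of the path and arrives at a C6-H6 distance of 1.41 Å at the transition state. The remaining new bond has an N7-H4 distance of 1.79 Å and ends with an N7-H4 distance of 1.03 Å at the product end of the path.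

The imaginary mode is worth a note too: of the stretching of the four forming and breaking bonds in the imaginary mode, C6-H6 makes up 55%, and of the stretching of the four forming and breaking bonds in the imaginary mode, C3-H6 makes up 41%.

On to the electronic measures: the bond orders are of Wiberg's kind, in the IAO basis and the charges are IAO charges. Around H6 the optimised structure has a bond order of 0.40 for C6-H6 at the transition state and a bond order of 0.49 for C3-H6. Around H4 it has a bond order of 0.77 for H4-N4 and a bond order of 0.13 for N7-H4. Between the molecules, partner A has given up 0.37 e of charge at the transition state, and partner B has taken up 0.37 e of charge at the transition state.

How far has each bond come? C6-H6 has covered 56% of the way to its product bond order at the transition state, and C3-H6 has covered 54% of the way to its product bond order. H4-N4 has covered 17% of the way to its product bond order, and N7-H4 has covered 15% of the way to its product bond order. In sequence, along the path H4-N4 lags behind C6-H6, and along the path N7-H4 lags behind C3-H6. The blind forecast that the transfer of H4 would run a little ahead of the hydride transfer does not hold. On average the four forming and breaking bonds stand at 36% of their change in bond order at the transition state. The blind forecast that the transition state would be central does not hold: this is an early transition state. On the same geometries the more reliable ωB97M-V/def2-TZVP gives this step a barrier of 41.1 kcal/mol.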